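A: In `C[Si](C)(C)C[C@@H:8]1[C:3](C)=[CH:4][C:7]1=O>>C[Si](C)(C)C/[CH:8]=[C:3](\C)[CH:4]=[C:7]=O`, where between the two ends does the transition state lie?

B: Start with the drawing. What sits on the left?

A: The left side holds a four-membered ring bearing a carbonyl group. C7 carries the carbonyl oxygen, and C3 and C4 share the ring double bond. C3 bears a methyl group, and C8 bears a methylene carrying a trimethylsilyl group.

B: And what does the drawing make of that?

A: As drawn, from left to right, this step is an electrocyclic ring opening of a cyclobutenone to a vinylketene.

B: Which bonds have to change?

A: C7-C8 breaks. As drawn, C3-C8 rises to a double bond, C7-C4 rises to a double bond, and C4-C3 drops to a single bond.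

B: How long is the breaking bond at the saddle point?

A: The optimised structures show C7-C8 at 1.57 Å at the reactant end of the path and C7-C8 at 2.08 Å at the transition state.

B: How far has that bond come in electronic terms?

A: Charges are IAO charges and bond orders are Wiberg bond orders in the IAO basis, at B3LYP-D3(BJ)/def2-SVP. C7-C8 has made 54% of its change in bond order at the transition state, and the structure there shows a C7-C8 bond order of 0.45.

B: And the other three bonds at that point?

A: The same structure shows a C7-C4 bond order of 1.35, a C3-C8 bond order of 1.29 and a C4-C3 bond order of 1.39. The transition state is central, and along the path the bonds change in one stage.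

B: What charges do the two ends of the breaking bond carry along the way?

A: The calculation places a charge of 0.37 e on C7 at the reactant end of the path and a charge of 0.37 e on C7 at the transition state. At the other end it places a charge of -0.15 e on C8 at the reactant end of the path and a charge of -0.20 e on C8 at the transition state.

B: How high is the climb to that saddle point?

A: The level here is ωB97M-V/def2-TZVP//B3LYP-D3(BJ)/def2-SVP in the gas phase and the kind of energy electronic energy, save where another is named; a barrier is measured from the minimum at the reactant end of the path. The step faces a barrier of 27.4 kcal/mol above the minimum at the reactant end of the path, in electronic energy at ωB97M-V/def2-TZVP//B3LYP-D3(BJ)/def2-SVP in the gas phase.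

B: What happens to the climb in acetonitrile?

A: At B3LYP-D3(BJ)/def2-SVP, in electronic energy, the SMD (solvation model based on density) continuum model of acetonitrile in place of the gas phase raises the barrier, counted from the reactant at its lowest located minimum, by 1.5 kcal/mol.

B: And where does the step end?

A: The step closes with a reaction energy between the minima at the two ends of the path, in electronic energy at ωB97M-V/def2-TZVP//B3LYP-D3(BJ)/def2-SVP in the gas phase that comes to 1.6 kcal/mol.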